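`F/[CH:1]=[CH:2]/[CH:5]=[CH2:8].CNC(=O)[CH:9]=[CH2:3]`

Let us put the bonds on the board. C8-C3 forms and C1-C9 forms; these are the two new bonds between the partners. C8-C5 drops to a single bond, C2-C1 drops to a single bond, C3-C9 drops to a single bond, and C5-C2 rises to a double bond. The diene is `F/[CH:1]=[CH:2]/[CH:5]=[CH2:8]`, with the fluorine on C1. The other partner is `CNC(=O)[CH:9]=[CH2:3]`, with the methylamide group on C9. The product `CNC(=O)[C@H:9]1[C@@H:1](F)[CH:2]=[CH:5][CH2:8][CH2:3]1` has a six-membered ring in which C1 and C9 are neighbours. At the transition state the reacting atoms form a ring of six, endo, with the diene s-cis.

Now we ask how high the saddle point lies. That question splits at once. Counted from what? At which level of theory? In which medium? We need a convention for our numbers: energies are given in electronic energy at ωB97M-V/def2-TZVP//B3LYP-D3(BJ)/def2-SVP in the gas phase, unless something else is named, and a barrier is counted from the separated molecules.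

With that fixed, the calculation gives a barrier in electronic energy above the separated molecules at ωB97M-V/def2-TZVP//B3LYP-D3(BJ)/def2-SVP in the gas phase that comes to 16.5 kcal/mol.

We begin with the starting point of the count. The two partners can also meet in a complex on the way in, and from there we find a barrier in electronic energy above the complex of the two partners at ωB97M-V/def2-TZVP//B3LYP-D3(BJ)/def2-SVP in the gas phase that comes to 18.7 kcal/mol. How far apart do the two zeros lie at the level of the geometry itself? There, counted from the complex of the two partners the barrier in electronic energy at B3LYP-D3(BJ)/def2-SVP in the gas phase is 3.9 kcal/mol higher than counted from the separated molecules. One caution: in a basis of this size each partner borrows the other's basis functions once the two are close, which lowers the complex and the transition state by a few kcal/mol against the separated molecules (basis-set superposition).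

Next we keep the geometries and change the level. Side by side, the barrier in electronic energy above the separated molecules in the gas phase, always with the saddle point and the minima on both sides as optimised at B3LYP-D3(BJ)/def2-SVP, comes to 9.4 kcal/mol at B3LYP-D3(BJ)/def2-SVP, 13.9 kcal/mol at M06-2X/6-311+G(d,p), 11.7 kcal/mol at M06-2X/6-31G(d), 7.9 kcal/mol at PBE0-D3(BJ)/def2-SVP and 16.5 kcal/mol at ωB97M-V/def2-TZVP. We can also write each against the level of the geometry. For a start, going from B3LYP-D3(BJ)/def2-SVP to M06-2X/6-311+G(d,p)//B3LYP-D3(BJ)/def2-SVP, in electronic energy in the gas phase, raises the barrier, counted from the separated molecules, by 4.5 kcal/mol. With the same functional on another basis, going from B3LYP-D3(BJ)/def2-SVP to M06-2X/6-31G(d)//B3LYP-D3(BJ)/def2-SVP, in electronic energy in the gas phase, raises the barrier, counted from the separated molecules, by 2.3 kcal/mol. As for the remaining functional, going from B3LYP-D3(BJ)/def2-SVP to PBE0-D3(BJ)/def2-SVP//B3LYP-D3(BJ)/def2-SVP, in electronic energy in the gas phase, lowers the barrier, counted from the separated molecules, by 1.5 kcal/mol.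

What does a continuum around the molecules do to the number? In the two toluene models, going from the gas phase to a conductor-like polarizable continuum model of toluene at B3LYP-D3(BJ)/def2-SVP, in electronic energy, moves the barrier, counted from the separated molecules, by 0.8 kcal/mol, which counts as about the same, and going from the gas phase to the SMD (solvation model based on density) continuum model of toluene at B3LYP-D3(BJ)/def2-SVP, in electronic energy, moves the barrier, counted from the separated molecules, by 0.4 kcal/mol, which counts as about the same. For acetonitrile we write down that going from the gas phase to a conductor-like polarizable continuum model of acetonitrile at B3LYP-D3(BJ)/def2-SVP, in electronic energy, raises the barrier, counted from the separated molecules, by 1.4 kcal/mol. With the other acetonitrile model, going from the gas phase to the SMD (solvation model based on density) continuum model of acetonitrile at B3LYP-D3(BJ)/def2-SVP, in electronic energy, moves the barrier, counted from the separated molecules, by 0.6 kcal/mol, which counts as about the same.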